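The bonds that have to be made and changed can be read, atom label by atom label, from the reaction as drawn: `CO[C:6]1=[CH:9][CH:4]=[CH:1]C1.N#C[C:8]#[C:2]C#N>>CO[C@:6]12C[C@H:1]([CH:4]=[CH:9]1)[C:2](C#N)=[C:8]2C#N`. As drawn, from left to right, this step is a Diels-Alder reaction with an alkyne as the dienophile.

C6-C8 forms and C1-C2 forms: these are the two new single bonds, and they join the ends of the diene to the two alkyne carbons. Nothing breaks outright. The remaining changes are in bonds that stay in place. C6-C9 drops to a single bond, C4-C1 drops to a single bond, and C9-C4 rises to a double bond. C8-C2 starts as a triple bond and drops to a double bond.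

The diene, `CO[C:6]1=[CH:9][CH:4]=[CH:1]C1`, is a five-membered carbon ring. Its two double bonds are C6-C9 and C4-C1, and a single bond between C9 and C4 links them. The fifth ring atom is a methylene carbon, bonded to both C6 and C1. C6 carries a methoxy group through its oxygen, and C1 carries a hydrogen. The alkyne, `N#C[C:8]#[C:2]C#N`, has C8 and C2 joined by the triple bond, and each of these two carbons carries one cyano group. At the saddle point the reacting atoms C6, C9, C4, C1, C2 and C8 form a ring of six atoms.

The product, `CO[C@@:6]12[CH:9]=[CH:4][C@@H:1](C1)[C:2](C#N)=[C:8]2C#N`, is bicyclic, with the methylene carbon as a one-carbon bridge between C6 and C1. C6 now holds the methoxy group, the bridge, C9 and C8; C1 holds its hydrogen, the bridge, C4 and C2. Both cyano groups sit on the new double bond between C8 and C2.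

Electronic energies in the gas phase, barriers from the separated molecules; both levels on geometries from B3LYP-D3(BJ)/def2-SVP. The barrier of this step: 2.2 kcal/mol at B3LYP-D3(BJ)/def2-SVP; 7.2 kcal/mol at ωB97M-V/def2-TZVP; the move, +5.0 kcal/mol. Its class, 78 steps computed alike, has a median of +5.5 kcal/mol for that change, with eight of ten from +3.9 kcal/mol to +7.8 kcal/mol: this step lies inside that span. What to allow for on a next step of this class computed alike: 2.3 kcal/mol around the barrier at B3LYP-D3(BJ)/def2-SVP with the class's median added, as in eight of ten or more of these steps. This step's own sum, 7.7 kcal/mol, misses its barrier at ωB97M-V/def2-TZVP by 0.5 kcal/mol: within the allowance.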